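What can be read off the drawn structures before any energy is asked for? In `C[C:1](C#N)=[CH2:6]` the carbon C1 bears a methyl group and a cyano group, while C6 is a plain methylene end. In `C[C:8](=[O:7])[O:2][OH:5]` the oxygen O5 carries H5 and is tied through O2 to the carbon C8, which also bears O7 and a methyl group. On the product side stand `C[C@@:1]1(C#N)[CH2:6][O:5]1` and `C[C:8](=[O:2])[OH:7]`. C6-O5 forms and C1-O5 forms, so a three-membered ring closes. O5-O2 breaks and O5-H5 breaks, and H5-O7 forms.

How high should the climb be? The forecaster reasoned that O5 acts as the electrophile and the double bond as the nucleophile. It reasoned that the cyano group on C1 withdraws electron density, so the barrier should lie above that of a simple alkene. The methyl group was expected to compensate only in part. For the reaction energy the forecaster argued that a weak oxygen-oxygen bond and a pi bond are traded for two strong carbon-oxygen bonds. It expected a strongly downhill step even after the cost of the small ring and of the lost conjugation with the cyano group.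

A number means nothing until its convention is fixed: unless something else is named, an energy here is an electronic energy at ωB97M-V/def2-TZVP on geometries from B3LYP-D3(BJ)/def2-SVP in the gas phase, and a barrier is counted from the separated molecules. In that convention the saddle point stands at a barrier in electronic energy above the separated molecules at ωB97M-V/def2-TZVP//B3LYP-D3(BJ)/def2-SVP in the gas phase that comes to 29.6 kcal/mol. The blind forecast of 21.0 kcal/mol for the barrier in electronic energy above the separated molecules at ωB97M-V/def2-TZVP//B3LYP-D3(BJ)/def2-SVP in the gas phase lies 8.6 kcal/mol under the calculated value. On the balance between the two sides, the blind forecast of -52.0 kcal/mol for the reaction energy in electronic energy between the separate, relaxed molecules of the two sides at ωB97M-V/def2-TZVP//B3LYP-D3(BJ)/def2-SVP in the gas phase lies 5.8 kcal/mol under the calculated value.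

What does the kind of energy do to the barrier? Starting with the vibrational ground level, going from electronic energy to electronic energy with zero-point energy at B3LYP-D3(BJ)/def2-SVP in the gas phase moves the barrier, counted from the separated molecules, by 0.3 kcal/mol, which counts as about the same. Next, going from electronic energy to enthalpy at B3LYP-D3(BJ)/def2-SVP in the gas phase moves the barrier, counted from the separated molecules, by 0.3 kcal/mol, which counts as about the same. With free energy the answer is another one: going from electronic energy to free energy (harmonic, 1 atm) at B3LYP-D3(BJ)/def2-SVP in the gas phase raises the barrier, counted from the separated molecules, by 10.5 kcal/mol. If the low modes are handled after Grimme, going from electronic energy to free energy (low modes after Grimme, 1 atm) at B3LYP-D3(BJ)/def2-SVP in the gas phase raises the barrier, counted from the separated molecules, by 11.7 kcal/mol. The standard state of a free energy for dissolved species is the agreed reference concentration of one mole per litre, in place of the reference pressure used for gases. With that state the calculation finds a barrier in free energy (harmonic, 1 M) above the separated molecules at ωB97M-V/def2-TZVP//B3LYP-D3(BJ)/def2-SVP in the gas phase that comes to 38.2 kcal/mol.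

From where is the count taken? The two partners can form a complex, and from there the same saddle point shows a barrier in electronic energy above the complex of the two partners at ωB97M-V/def2-TZVP//B3LYP-D3(BJ)/def2-SVP in the gas phase that comes to 35.9 kcal/mol. How far apart do the two zeros lie on the geometry level itself? There, counted from the complex of the two partners the barrier in electronic energy at B3LYP-D3(BJ)/def2-SVP in the gas phase is 8.8 kcal/mol higher than counted from the separated molecules. The depth of the complex is no sharp number here: in a double-zeta basis close partners borrow each other's basis functions, and that lowers both the complex and the transition state by a few kcal/mol against the separated molecules.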